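The cyclopentyl member: `C1CCC(/[CH:1]=[CH:6]\[CH2:4][O:3][C:2]#[N:7])C1>>C1CCC([C@@H:1]([N:7]=[C:2]=[O:3])[CH:6]=[CH2:4])C1`

The acetoxy member: `CC(=O)O/[CH:1]=[CH:6]\[CH2:4][O:3][C:2]#[N:7]>>CC(=O)O[C@H:1]([CH:6]=[CH2:4])[N:7]=[C:2]=[O:3]`

The two reactions shown share their class: either one, taken from left to right as drawn, is a [3,3]-sigmatropic rearrangement of an allylic cyanate or thiocyanate to an isocyanate or isothiocyanate.

Same in both reactions: the reacting chain C1, C6, C4, O3, C2, N7, and what happens to each bond along it. On the left-hand side of the cyclopentyl member and of the acetoxy member alike, C1 and C6 share a double bond, C4 is a methylene carbon on C6, O3 links C4 to C2, and C2 ends in a triple bond to N7: an allylic cyanate. On the right-hand side stands an isocyanate with a vinyl end made of C6 and C4. The right-hand side has a new bond N7-C1 that the left-hand side lacks, and O3-C4 is gone. C6-C1 drops to a single bond, C4-C6 rises to a double bond, C2-O3 rises to a double bond, and N7-C2, triple on the left, is double on the right. The one group that changes is the group on C1: a cyclopentyl ring, joined through a ring carbon, in the cyclopentyl member, and an acetoxy group, joined through its ester oxygen, in the acetoxy member. On each side it sits directly on C1, an atom whose bonds change: at one end of the double bond on the left-hand side, and on the carbon bearing N7 on the right-hand side.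

Gas phase and electronic energy are common to the four reaction energies; lower means more negative or less positive, and a lower member is named only where the two differ by more than 1.0 kcal/mol; at neither level is a structure relaxed again: reactants and products stand as optimised at B3LYP-D3(BJ)/def2-SVP; one definition serves both members: right-hand side less left-hand side, taken between the reactant and the product, each at its lowest located minimum.

At B3LYP-D3(BJ)/def2-SVP the reaction energy of the cyclopentyl member is -30.2 kcal/mol and that of the acetoxy member -28.8 kcal/mol: a difference of 1.4 kcal/mol, and the cyclopentyl member lies lower.

Taken at B3LYP-D3(BJ)/def2-TZVP, the reaction energy is -27.9 kcal/mol in the cyclopentyl member's case and -28.2 kcal/mol in the acetoxy member's; with a difference of 0.3 kcal/mol no lower member is named.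

The difference, the acetoxy member's reaction energy less the cyclopentyl member's, is itself a reaction energy: that of a formal exchange, the acetoxy member's reaction run forwards and the cyclopentyl member's run backwards.

Between B3LYP-D3(BJ)/def2-SVP and B3LYP-D3(BJ)/def2-TZVP the shifts in reaction energy are +2.3 kcal/mol for the cyclopentyl member, +0.6 kcal/mol for the acetoxy member; that takes the difference from +1.4 kcal/mol to -0.3 kcal/mol: a change of 1.7 kcal/mol.

Within the class (206 counted pairs from 148 reactions), the median sizes are 2.3 kcal/mol for the shift of a reaction energy and 0.4 kcal/mol for the change of a difference; in eight pairs out of ten the change stays at 0.8 kcal/mol or less; a lower member is named at B3LYP-D3(BJ)/def2-SVP in 152 pairs; at B3LYP-D3(BJ)/def2-TZVP that member stays lower in 145, gives way in none, and the call is too close in 7; that count includes this pair.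

In the case of one more pair from this class, take the difference at B3LYP-D3(BJ)/def2-TZVP to be its value at B3LYP-D3(BJ)/def2-SVP: within 0.8 kcal/mol of that value eight times out of ten; in 145 of the 152 ranked pairs the lower member stays the same; single reaction energies are shifted at least twice as much, 2.3 kcal/mol against 0.4 kcal/mol in the median; the accuracy of either level is not what these counts test.

For this pair the rule is off by 1.7 kcal/mol, a miss outside the 0.8 kcal/mol that covers eight pairs in ten; the cyclopentyl member lies lower at B3LYP-D3(BJ)/def2-SVP, while at B3LYP-D3(BJ)/def2-TZVP no lower member can be named.

How often such an estimate holds was counted on some computed cases of the class; for further cases it may hold less often.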